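`COC(OC)[C:2]#[CH:4].C[S:8][OH:1]`

Let us start with what sits on the atoms we care about. C2 is the inner carbon of the triple bond, and it carries the dimethoxymethyl group: one carbon with two methoxy groups and a hydrogen. C4 is the outer carbon, and it carries nothing but its own hydrogen. So the two ends of the triple bond differ as drawn, one substituted and one not. On the other molecule, S8 holds a methyl group and O1, and O1 holds H1. We write the reaction out in full: `COC(OC)[C:2]#[CH:4].C[S:8][OH:1]>>COC(OC)[C:2](=[CH2:4])[S@@:8](C)=[O:1]`.

As drawn, from left to right, this step is a syn addition of a sulfenic acid to an alkyne over five centres, giving the vinyl sulfoxide.

Now we read across the arrow. C4-H1 forms, C2-S8 forms and O1-H1 breaks, which makes two bonds formed and one broken. Between C2 and C4 the drawing goes from a triple to a double bond, and between S8 and O1 from a single to a double bond. S8 keeps O1 and its methyl group on both sides of the arrow, and H1 is the one atom that changes its neighbour. C4 ends up as a methylene end, with C2 holding S8 and the dimethoxymethyl group. The drawing names the bonds; what it leaves open we ask as we walk along the path.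

Two conventions go on the board now. Unless something else is named, barriers are counted from the complex of the two partners and given in electronic energy, in the gas phase, at B3LYP-D3(BJ)/def2-SVP. The bond orders are of Wiberg's kind, in the IAO basis.

We mark H1 and C4, then S8 and C2, and read their distances. The point at 2% of the stretch of the path in which the bonds change has an electronic energy at B3LYP-D3(BJ)/def2-SVP in the gas phase of 7.3 kcal/mol above the complex of the two partners, with 1.98 Å for C4-H1 (bond order 0.06), 2.79 Å for C2-S8 (0.08), 0.98 Å for O1-H1 (0.81).

Where does the transition state lie? The transition state lies at 54% of the stretch of the path in which the bonds change.

How high does it stand? The calculation gives a barrier of 12.6 kcal/mol at B3LYP-D3(BJ)/def2-SVP in the gas phase, in electronic energy, above the complex of the two partners. Beside it we write a barrier of 16.1 kcal/mol at ωB97M-V/def2-TZVP//B3LYP-D3(BJ)/def2-SVP in the gas phase, in electronic energy, above the complex of the two partners.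

How far have the three changing bonds come at that saddle point? At the transition state the three forming and breaking bonds stand, on average, at 33% of their change in bond order; under 40% counts as early and over 60% as late, so it is early; the per cent of the stretch measures something else, the place on the way.

Do the bonds change together or one after the other? Along the path O1-H1 and C4-H1 change together. C4-H1 reaches half of its change at 62% of the stretch of the path in which the bonds change, and O1-H1 reaches half of its change at 62% of that stretch. At S8 and C2, C2-S8 reaches half of its change at 57% of that stretch. The path has a single stage.

Then we turn to O1-H1, C4-H1 and C2-S8 again. The point at 76% of the stretch of the path in which the bonds change has an electronic energy at B3LYP-D3(BJ)/def2-SVP in the gas phase of 1.1 kcal/mol below the complex of the two partners, with 1.13 Å for C4-H1 (bond order 0.79), 2.19 Å for C2-S8 (0.65), 1.63 Å for O1-H1 (0.14).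

From the point at 76% of that stretch the energy has 20.0 kcal/mol yet to fall to the minimum at the product end of the path. For the whole step we write down a reaction energy of -21.1 kcal/mol at B3LYP-D3(BJ)/def2-SVP in the gas phase, in electronic energy, between the minima at the two ends of the path.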